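In `O=[c:8]1[o:5][n:7][c:3](-[c:1]2ccc(C3CC3)cc2)[o:6]1` the carbon C3 bears a phenyl ring, joined through the ring carbon C1, and this phenyl ring carries a cyclopropyl group para to C1. Besides C1, the neighbours of C3 are O6 and N7. The nitrogen N7 has O5 as its other neighbour and carries no further group. The carbon C8 stands between O5 and O6 and bears an exocyclic carbonyl oxygen. The heterocycle of the reactant has five members: two carbons, two oxygens and one nitrogen. None of the six labelled atoms bears a hydrogen. The whole step reads `O=[c:8]1[o:5][n:7][c:3](-[c:1]2ccc(C3CC3)cc2)[o:6]1>>O=[C:8]=[O:5].c1c[c:1]([N:7]=[C:3]=[O:6])ccc1C1CC1`. As drawn, from left to right, this step is a loss of carbon dioxide from a dioxazolone to an isocyanate (the Lossen type).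

One molecule stands on the left of the arrow and two stand on the right, `O=[C:8]=[O:5]` and `[O:6]=[C:3]=[N:7][c:1]1ccc(C2CC2)cc1`. Three bonds break and one forms. N7-O5 breaks, and the heterocycle is open at that point. C8-O6 breaks as well, and this cut separates the carbon C8 and its two oxygens from the remaining atoms. C1-C3 breaks, and C3 gives up the phenyl ring. C1-N7 forms, and this new bond places the phenyl ring on nitrogen. Two further bonds change in order: C3-O6 rises to a double bond, and O5-C8 rises to a double bond. C8 now bears two double-bonded oxygens, O5 and the former carbonyl oxygen. C3 now bears N7 and O6 alone, as the central carbon of the isocyanate group. The drawing gives only the two end points, and the sequence of these bond changes cannot be read from it. The cyclopropyl group stands para to C1 on both sides of the arrow, and none of its bonds appears among those that change.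

Counted from the reactant at its lowest located minimum; in this class one molecule passes through the saddle point; all at B3LYP-D3(BJ)/def2-SVP, geometries and harmonic frequencies too, as an ideal gas at 298.15 K and 1 atm. The Gibbs free energy of activation is the electronic barrier plus the changes in zero-point energy and thermal enthalpy, plus the entropy term, which is minus the temperature times the change in entropy. The barrier goes from 41.9 kcal/mol in electronic energy to 37.1 kcal/mol in free energy: by -4.8 kcal/mol. The entropy term alone comes to -2.3 kcal/mol: a single molecule keeps its translation and nearly all its rotation on the way to the saddle point. Four in five of 233 counted reactions of the class show a correction from -4.8 kcal/mol to -3.7 kcal/mol, median -4.2 kcal/mol; here it lies at the lower end of that range. Among these reactions a correction of -4.2 kcal/mol brought the electronic barrier to the one in free energy, within a margin of 0.6 kcal/mol, in at least four cases in five. Here: 41.9 kcal/mol less 4.2 kcal/mol leaves 37.7 kcal/mol, against 37.1 kcal/mol computed: 0.6 kcal/mol apart, inside the margin.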